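What happens to `[CH2:5]=[CH:7][O:3][CH2:6]/[CH:2]=[CH:9]/O[Si](C)(C)C` when it rearranges, which bonds change, and how high is the barrier?

Good question, so let us take the drawing atom by atom. At one end of the chain stands a silyloxy group, an oxygen carrying a silicon with three methyl groups. That oxygen sits on C9, and C9 is doubly bonded to C2. C2 is joined to C6, a methylene carbon, and C6 is bonded to O3, the ether oxygen. On the other side of O3 sits C7, which carries a double bond to the terminal methylene carbon C5. That gives a chain of six reacting atoms: C9, C2, C6, O3, C7 and C5. The silyloxy group on C9 is the one substituent on this chain.

Now set the drawing beside the other end of the step, `[CH2:6]=[CH:2][C@@H:9]([CH2:5][CH:7]=[O:3])O[Si](C)(C)C`. C5-C9 forms, and O3-C6 breaks. C7-O3 rises to a double bond, which gives the aldehyde group. C6-C2 rises to a double bond as well, which gives a terminal vinyl group. C5-C7 drops to a single bond, and C2-C9 drops to a single bond. C9 ends up as a stereocentre that bears the silyloxy group.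

The step drawn here, read from left to right, is a Claisen-type [3,3]-sigmatropic rearrangement of an allyl vinyl or allyl aryl ether, sulfide or amine.

The transition state holds the reacting atoms in a ring of six, and its shape is a boat.

Before we look at any numbers, let me tell you what the forecaster reasoned from the structures. The forecaster reasoned that a boat would suffer from eclipsing interactions and from poorer overlap between the two allylic fragments. It expected the barrier to sit above that of a chair-like alternative. The forecaster argued that the silyloxy group on C9 would stabilise positive character developing at that allylic end. That donor should lower the barrier against an unsubstituted system. The forecaster concluded that the boat penalty would outweigh this help. The forecaster reasoned that cleavage of O3-C6 should run ahead of formation of C5-C9, since the oxygen lone pair and the donor on C9 should both favour loosening that bond first. The forecaster judged that the transition state would be central. It expected the path to run in one continuous stage with no intermediate plateau.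

Now let us follow the reaction from the reactant end. Barriers are counted from the minimum at the reactant end of the path; unless something else is named they are given in electronic energy, in the gas phase, at B3LYP-D3(BJ)/def2-SVP. Bond orders are Wiberg bond orders in the IAO basis and charges are IAO charges. Keep your eye on two bonds, C5-C9 and O3-C6, and read their lengths and bond orders beside the energy at each stop.

26% into the stretch of the path in which the bonds change, the electronic energy at B3LYP-D3(BJ)/def2-SVP in the gas phase stands at 25.6 kcal/mol above the minimum at the reactant end of the path; C5-C9 is 2.63 Å long (bond order 0.11), O3-C6 is 1.87 Å long (0.54).

Where does the transition state lie? The transition state lies at 44% of the stretch of the path in which the bonds change. And how high is it? The computed climb to this saddle point comes out as a 28.6 kcal/mol barrier in electronic energy above the minimum at the reactant end of the path at B3LYP-D3(BJ)/def2-SVP in the gas phase. The same saddle point carries a 34.9 kcal/mol barrier in electronic energy above the minimum at the reactant end of the path at ωB97M-V/def2-TZVP//B3LYP-D3(BJ)/def2-SVP in the gas phase. As for the height, the blind forecast of 33.0 kcal/mol for the barrier in electronic energy above the minimum at the reactant end of the path at B3LYP-D3(BJ)/def2-SVP in the gas phase came out 4.4 kcal/mol too high. The blind forecast that the transition state would be central holds: judged by how far the bond changes have come, the transition state is central.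

Do the two bonds change together, or one after the other? Look at the saddle point again. At the transition state, C5-C9 is less advanced than O3-C6. Each bond also has its own midpoint to locate. O3-C6 is half changed at 31% of the stretch of the path in which the bonds change. C5-C9 is half changed at 62% of that stretch. The sequence: the blind forecast that O3-C6 would change before C5-C9 along the path holds: along the path O3-C6 changes before C5-C9. The forecast that the path would run in one stage holds: the path runs in one stage.

Past the saddle point, look once more at the same pair of bonds and at the energy.

75% into the stretch of the path in which the bonds change, the electronic energy at B3LYP-D3(BJ)/def2-SVP in the gas phase stands at 20.0 kcal/mol above the minimum at the reactant end of the path; C5-C9 is 2.05 Å long (bond order 0.64), O3-C6 is 2.41 Å long (0.06). The point at 75% of that stretch is not the path's end: its energy stands 32.3 kcal/mol above the minimum at the product end of the path. Over the whole step the calculation finds a reaction energy in electronic energy between the minima at the two ends of the path at B3LYP-D3(BJ)/def2-SVP in the gas phase that comes to -12.3 kcal/mol.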